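The bond to be made in `[CH2:9]=[CH:2]CN(C(c1cccc(Br)c1)=O)c1c(OC)ccc(Nc2nc(ncc2F)N2C[C@H](C)N[C@H](C)C2)[c:3]1>>C1N(C[C@H](C)N[C@@H]1C)c1nc(c(cn1)F)Nc1[c:3]2c(c(OC)cc1)N(C(=O)c1cc(ccc1)Br)C[CH:2][CH2:9]2` is C9-C3; no bond is drawn as breaking, and C9-C2 turns into a single bond. The drawing shows an attack of an aryl radical on an allyl group that makes a six-membered ring. C3 is the ring carbon drawn with an open valence. Its two ring neighbours carry the allyl nitrogen and an amino nitrogen that links to a pyrimidine ring. The allyl nitrogen also bears a bromobenzoyl group, and a methoxy group stands on the ring carbon next to the one bonded to that nitrogen. C2 is joined to the methylene group on the allyl nitrogen, and C9 is the terminal methylene carbon of the alkene. In the product, C9 is bonded to C3, and C2 is drawn with the unpaired electron.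

How far apart are C9 and C3 in the transition structure? And how much of the change in C9-C2 is visible there? The drawn double bond appears as C9-C2 measuring 1.32 Å at the path's start. The optimised structure has C9-C3 at 2.37 Å at the transition state, alongside C9-C2 measuring 1.34 Å in the transition structure. The new ring appears with C9-C3 at 1.51 Å at the product end of the path, alongside C9-C2 measuring 1.49 Å at the product end.

How high is the barrier, and where does the step end? The origin of energies and structures is OrbMol v2 (a neural network potential). For what comes next, the zero is the path's first minimum, in gas-phase free energy (1 atm, 298 K, Grimme's treatment of low modes). The calculation gives a 3.4 kcal/mol barrier. For the step as drawn, it finds a reaction energy of -39.6 kcal/mol from one end of the path to the other. The path began from one initial conformer. The potential imitates ωB97M-V in def2-TZVPD.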